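`c1ccc([C:11](=[CH2:1])/[CH:8]=[CH:7]\[CH:6]=[CH:2]/[CH3:9])nc1`

How far along its path does the saddle point of this step lie, how does that position go with the reaction energy, and does this step go with its class?

A methyl group, C9, sits on C2 at one end of an open carbon chain, and a methylene end, C1, stands at the other end, bound to C11. C11 bears a pyridine ring, joined through the ring carbon next to the ring nitrogen, and this ring is the one substituent on the chain besides the methyl group. That places the ring on the atom next to C1. C2, C6, C7 and C8 each carry one hydrogen, and C2 stands next to C9. C1 carries two hydrogens and C9 carries three, one of which is named H9. The reactant has three double bonds in alternation with single bonds along the chain: C11-C1, C7-C8 and C2-C6 are the double bonds as drawn.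

The reaction as drawn is `c1ccc([C:11](=[CH2:1])/[CH:8]=[CH:7]\[CH:6]=[CH:2]/[CH3:9])nc1>>c1ccc(/[C:11]([CH3:1])=[CH:8]/[CH:7]=[CH:6]\[CH:2]=[CH2:9])nc1`.

The step drawn here, read from left to right, is a [1,7]-sigmatropic hydrogen shift.

H9 is the atom that moves along the chain, from the methyl end to the methylene end. One bond forms, H9-C1, and one bond breaks, H9-C9. The double bonds shift along the whole chain at once, in the same step. C9-C2 rises to a double bond. C6-C7 rises to a double bond. C8-C11 rises to a double bond. C2-C6 drops to a single bond. C7-C8 drops to a single bond. C11-C1 drops to a single bond. The three double bonds of the product are thus C9-C2, C6-C7 and C8-C11. In the product C1 is a methyl group on C11, and C9 is a methylene end on C2. The pyridine ring stays on C11, and the list of changing bonds holds none of the ring's own bonds. The two ends of the chain have traded their roles, and C11, which bore the ring and the methylene end, now bears the ring and a methyl group, with its double bond to C8.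

Energies are electronic, at B3LYP-D3(BJ)/def2-SVP in the gas phase, counted from the minimum at the reactant end of the path; how far a bond has come means the share made of its change in Wiberg bond order between the path's two ends. This step's barrier is 15.3 kcal/mol and its reaction energy -0.3 kcal/mol. The saddle point has H9-C1 at 1.36 Å (bond order 0.45) and H9-C9 at 1.36 Å (bond order 0.46). 50%: so far, on the mean, the two forming and breaking bonds have come at the saddle point; over 344 steps of the class, computed alike, the median is 50%, and the middle eight tenths run from 46% to 53%: this step lies inside that span. Of these steps the half with a reaction energy of -0.8 kcal/mol or under has its saddle points at a median of 49%, the other half at 51%: in this class the bonds have come less far at the saddle points of the steps with the lower reaction energies; this step is of the half with the higher reaction energies. Over 154 classes computed alike the classes' saddle points lie at a median of 26% in the most downhill third of the classes, by their median reaction energies (-108.0 kcal/mol to -35.0 kcal/mol), of 39% in the middle third and of 51% in the third at the uphill end (-10.0 kcal/mol to +38.3 kcal/mol); this step's class, at -0.8 kcal/mol, stands in the last third; for related steps textbooks know this direction, the more downhill the earlier the saddle point, as the Hammond postulate. On a next step of this step's class allow for 4 points to either side of the class's median: eight of ten or more of its steps lie within that; less far the lower that next step's reaction energy. B3LYP-D3(BJ)/def2-SVP puts this step's barrier too low: on the same geometries ωB97M-V/def2-TZVP gives 23.7 kcal/mol.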